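Trifluoromethyl groups stand next to the reacting atoms on both molecules of this drawing: `FC(F)(F)[C:6]#[N+:5][O-:9].C[C:3](C(F)(F)F)=[O:2]>>C[C@:3]1(C(F)(F)F)[O:9][N:5]=[C:6](C(F)(F)F)[O:2]1`. The step drawn here, read from left to right, is a 1,3-dipolar cycloaddition of a nitrile oxide to a carbonyl group.

Take the nitrile oxide as a synthetic chemist reads it, atom by atom. A trifluoromethyl group is attached to C6, C6 is triple-bonded to N5, and N5 is bonded to O9. As drawn, N5 carries a plus charge and O9 a minus charge. N5 stands between the two atoms that react at the ends of this unit, C6 and O9, and it bears no group of its own.

The ketone is just as easy to read. C3 is double-bonded to O2, and C3 also bears a methyl group and a trifluoromethyl group. O2 bears nothing beyond C3. That methyl group on C3 is the one group in the whole step with no fluorine in it.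

Now match the ends of the one molecule to the ends of the other. C6 meets O2, and the new C6-O2 bond forms. O9 meets C3, and the new O9-C3 bond forms. Those are the two new bonds, and as drawn no bond breaks. C6-N5 drops to a double bond. O2-C3 drops to a single bond. O9-N5 is drawn as a single bond on both sides of the arrow. The formal charges on N5 and O9 are gone from the product.

Walk round the product: C3, O9, N5, C6, O2 and back to C3. That is a closed ring of five atoms, two of them oxygen, one nitrogen and two carbon, with the double bond between C6 and N5. Both ring carbons keep their trifluoromethyl groups, so each new bond ends on a carbon bearing one. C3 now holds four different neighbours, namely the methyl group, the trifluoromethyl group, O9 and O2, and the product is drawn with one configuration at that centre. At the saddle point of the calculation, the reacting atoms form a ring of five atoms.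

Counted from the complex of the two partners, the energies are electronic, at B3LYP-D3(BJ)/def2-SVP in the gas phase; how far a bond has come is measured by the share made of its change in Wiberg bond order from end to end of the path. 17.3 kcal/mol is the barrier, -29.4 kcal/mol the reaction energy. At the saddle point C6-O2 measures 1.95 Å (bond order 0.31) and O9-C3 measures 2.16 Å (bond order 0.27). At the saddle point the two forming bonds have come 29% of their way on the mean; its class, 56 steps computed alike, has a median of 30%, with eight of ten from 27% to 31%: this step lies inside that span. Cut in two at their median reaction energy, -28.4 kcal/mol, these steps part so: the more downhill half has its saddle points at a median of 29%, the other half at 31%: in this class the bonds have come less far at the saddle points of the more downhill steps; this step is of the more downhill half. From class to class: of the 159 classes computed alike, the third whose median reaction energies are the most downhill (-108.0 kcal/mol to -34.6 kcal/mol) has its classes' saddle points at a median of 26%, the middle third 39%, the third at the uphill end (-9.5 kcal/mol to +38.3 kcal/mol) 51%; this step's class, at -28.4 kcal/mol, is of the middle third; for related steps textbooks know this direction, the more downhill the earlier the saddle point, as the Hammond postulate. In this step's class the bonds have come within 3 points of the class's median in eight of ten or more of the steps: so much to allow for on a next step of the class; less far the more downhill that next step is. With the geometries unchanged, a better level, ωB97M-V/def2-TZVP, gives this step a reaction energy of -39.1 kcal/mol. At ωB97M-V/def2-TZVP the median reaction energy for this step's class would be about -38 kcal/mol in place of -28.4 kcal/mol.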